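`C[C@@]1(c2ccccc2)C[C@@H:4]2[C:3](=O)[O:2][C@H:1]1[CH:6]=[CH:9]2>>O=[C:3]=[O:2].C[C@@]1(c2ccccc2)C[CH:4]=[CH:9][CH:6]=[CH:1]1`

`CC[C@]1(C)C[C@@H:4]2[C:3](=O)[O:2][C@H:1]1[CH:6]=[CH:9]2>>O=[C:3]=[O:2].CC[C@]1(C)C[CH:4]=[CH:9][CH:6]=[CH:1]1`

The two reactions shown share their class: either one, taken from left to right as drawn, is a retro-Diels-Alder loss of carbon dioxide from the bicyclic adduct of a 2-pyrone and an alkene.

Same in the phenyl member and the ethyl member: the bridgeheads C1 and C4 are joined by three bridges of two atoms each. One bridge is the alkene, C6 and C9. One is the lactone link, O2 and C3, with C3 also carrying the carbonyl oxygen. The third is a quaternary ring carbon bonded to C1 plus a methylene bonded to C4, and the quaternary carbon carries a methyl group in both.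

So the left-hand side of each reaction is one bicyclic lactone. The right-hand side of each is two molecules: carbon dioxide, built from C3, O2 and the carbonyl oxygen, and a six-membered ring of C1, C6, C9, C4, the methylene and the quaternary carbon.

Bond changes, the same for both: C4-C3 breaks and C1-O2 breaks. C4-C9 rises to a double bond, C6-C1 rises to a double bond, and O2-C3 rises to a double bond. C9-C6 drops to a single bond.

The changed group: the phenyl member has a phenyl group on the quaternary carbon, the ethyl member an ethyl group there. On both sides that carbon is next to C1. On the left-hand side C1 is the bridgehead carrying O2; on the right-hand side it is one end of the C6-C1 double bond. The methylene stands between that carbon and C4.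

Reactants and products keep the structures optimised at B3LYP-D3(BJ)/def2-SVP, where their harmonic frequencies are computed as well; for both members the reaction energy is taken between the separate, relaxed molecules of the two sides, right-hand side less left-hand side; what is compared throughout is the reaction energy at B3LYP-D3(BJ)/def2-SVP in the gas phase; lower means further towards the negative; at 1.0 kcal/mol or less apart, two reaction energies are too close to call; the zero-point-corrected energy of a molecule is its electronic energy together with what its harmonic vibrations hold at absolute zero.

In electronic energy, -4.4 kcal/mol is computed as the reaction energy of the phenyl member, -3.0 kcal/mol as that of the ethyl member: the phenyl member is lower in reaction energy by 1.4 kcal/mol.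

In the zero-point-corrected energy the phenyl member shows a reaction energy of -8.0 kcal/mol, the ethyl member one of -6.8 kcal/mol; the difference comes to 1.2 kcal/mol, and the lower value belongs to the phenyl member.

The difference, the ethyl member's reaction energy less the phenyl member's, is itself a reaction energy: that of a formal exchange, the ethyl member's reaction run forwards and the phenyl member's run backwards.

From electronic energy to the zero-point-corrected energy, -3.6 kcal/mol is the shift of the phenyl member's reaction energy and -3.8 kcal/mol that of the ethyl member's; the difference between the two changes by 0.2 kcal/mol, from +1.4 kcal/mol to +1.2 kcal/mol.

In this class, where 107 pairs of 109 reactions are counted, by size, reaction energies shift by 3.7 kcal/mol in the median and differences change by 0.1 kcal/mol; eight in ten differences change by no more than 0.2 kcal/mol; 50 pairs can be ranked in electronic energy, and in the zero-point-corrected energy the ranking is unchanged in 48, reversed in none and lost, as too close, in 2; this pair is one of the pairs counted for the class.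

On a further pair from this class, the difference in the zero-point-corrected energy can be put equal to the one in electronic energy, a rule that is off by 0.2 kcal/mol or less eight times out of ten; the ranking is kept in 48 of 50 ranked pairs; for a single reaction energy the median shift is 3.7 kcal/mol: at least twice a difference's 0.1 kcal/mol; the counts compare one setting with the other and give no verdict on the harmonic treatment.

The rule, applied to this pair, misses by 0.2 kcal/mol, within the 0.2 kcal/mol allowed; and the phenyl member keeps the lower reaction energy from electronic energy to the zero-point-corrected energy.

How often such an estimate holds was counted on some computed cases of the class; for further cases it may hold less often.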